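What has to be known before any energy means anything? Start with the drawing: `[H]/[N:9]=[CH:1]\NC.C[C:6]1([NH2:5])C[CH2:2]1>>[H]/[N:5]=[C:6](\C)C[CH2:2][CH:1](NC)[NH2:9]`. On the left, C1 carries one hydrogen, a methylamino group and the double bond to N9, and N9 carries a hydrogen of its own. In the other reactant, C6 carries a methyl group and an amino group whose nitrogen, N5, holds H5. C6 is also a member of a three-membered ring, with C2 as one of its two ring neighbours.

What must change to reach the product? The ring opens: C6-C2 breaks. N5-H5 breaks as well. C2-C1 forms a new bond, and H5-N9 forms. C6-N5 rises to a double bond, and C1-N9 drops to a single bond. At the saddle point, the reacting atoms C1, C2, C6, N5, H5 and N9 form a ring of six atoms.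

Where does that saddle point come from? It was optimised at B3LYP-D3(BJ)/def2-SVP, and so were the minima on both sides; every other level here is a single point on those geometries. How far does the barrier differ from level to level, and in which direction for each?

Barriers are counted from the separated molecules; unless something else is named they are given in electronic energy, in the gas phase, at B3LYP-D3(BJ)/def2-SVP.

The calculation says that going from B3LYP-D3(BJ)/def2-SVP to B3LYP/def2-SVP//B3LYP-D3(BJ)/def2-SVP, in electronic energy in the gas phase, raises the barrier, counted from the separated molecules, by 6.5 kcal/mol. And the remaining level? Here, going from B3LYP-D3(BJ)/def2-SVP to ωB97M-V/def2-TZVP//B3LYP-D3(BJ)/def2-SVP, in electronic energy in the gas phase, raises the barrier, counted from the separated molecules, by 10.8 kcal/mol.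

With the shifts in hand, what are the barriers themselves? In the calculation, on the geometries optimised at B3LYP-D3(BJ)/def2-SVP, the saddle point's and those of the minima on both sides, the barrier in electronic energy above the separated molecules in the gas phase comes to 41.4 kcal/mol at B3LYP-D3(BJ)/def2-SVP, 47.9 kcal/mol at B3LYP/def2-SVP and 52.2 kcal/mol at ωB97M-V/def2-TZVP.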